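One bond has to form and one has to break in `Cc1[c:2](nc(nc1-c1ccccc1)SC1CCCCC1)[O-:7].[CH3:8][Br:1]>>S(C1CCCCC1)c1n[c:2]([O:7][CH3:8])c(c(-c2ccccc2)n1)C.[Br-:1]`: O7-C8 forms, and C8-Br1 breaks. The drawing shows an SN2 attack on an alkyl halide by an aryloxide. Before trusting any description of that change, a careful reader wants to know what stands around the reacting atoms. The substrate is a six-membered ring holding two nitrogen atoms, and the ring carries a methyl group, a phenyl group and a cyclohexylthio group. O7 is bonded to C2 and bears the formal negative charge. C2 has a ring nitrogen on one side and the ring carbon with the methyl group on the other. C8 in the bromomethane bears three hydrogens and Br1. Those are the facts the drawing supplies, and they leave the real questions open. How far apart are O7 and C8 at the saddle? How much has C8-Br1 stretched there? Which partner gives up electrons? And what does the step cost?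

Take the bond that has to break: the calculation finds C8-Br1 measuring 1.96 Å at the reactant end of the path and C8-Br1 measuring 2.38 Å in the transition structure. Now the new bond: the optimised structures give O7-C8 of length 2.02 Å in the transition structure, against O7-C8 measuring 1.45 Å in the path's last minimum. A length alone leaves open how much bonding is present, so a second measure is needed. Here GFN2-xTB gave charges and Wiberg bond orders. The two reacting bonds show O7-C8 with a bond order of 0.33 at the saddle point and C8-Br1 with a bond order of 0.57. The drawing gives C2-O7 as a single bond on both sides of the arrow; what does the calculation make of it? The computed structure has C2-O7 with a bond order of 1.40.

Which partner has given up electrons, and which has taken them up? The substrate has given up charge at the transition state, and the bromomethane has taken up charge at the transition state.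

That leaves the height of the step. The origin of structures and energies is a neural network potential named OrbMol v2. For the height, gas-phase free energy (298 K, 1 atm, Grimme's treatment of low modes) is meant, measured from the complex of the two partners, where nothing else is named. For this step the computation returns a barrier of 14.1 kcal/mol. The path was traced from a single starting conformer. The potential approximates ωB97M-V/def2-TZVPD.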